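Bonds to make and break in `CC(C)C1(C)C[C:1](=[O+:6][O-:9])C1>>CC(C)C1(C)C[C:1]2(C1)[O:6][O:9]2`: C1-O9 has to form, no bond is drawn as breaking, and C1-O6 drops to a single bond. The step drawn here, read from left to right, is a closure of a carbonyl oxide to a dioxirane. The reactant is a cyclobutane, and its ring carbon C1 carries the carbonyl oxide unit outside the ring. C1 is double-bonded to O6, which bears the formal positive charge. O9 is the terminal atom: its one neighbour is O6, by a single bond, and it bears the formal negative charge. C1 has three neighbours in all: O6 and two ring methylene groups, with no hydrogen on C1 itself. Across the four-membered ring from C1 stands a quaternary carbon bearing a methyl group and an isopropyl group. The product `CC(C)C1(C)C[C:1]2(C1)[O:6][O:9]2` has one new ring of three atoms, C1, O6 and O9. C1 now bears both oxygens and is the spiro atom shared with the cyclobutane, and O6 and O9 are formally neutral, each with two single bonds. Gas phase, electronic energies, barriers from the reactant at its lowest located minimum; the geometries come from B3LYP-D3(BJ)/def2-SVP. This step's barrier reads 20.2 kcal/mol at M06-2X/def2-TZVP and 17.5 kcal/mol at ωB97M-V/def2-TZVP, a move by -2.7 kcal/mol. The moves of 32 steps computed alike in its class have the median -2.5 kcal/mol; the middle eight tenths reach from -2.8 kcal/mol to -2.3 kcal/mol: this step lies inside that span. For a next step computed alike expect the barrier at ωB97M-V/def2-TZVP within 0.3 kcal/mol of its barrier at M06-2X/def2-TZVP plus the class's median: in eight of ten cases or more a counted step stayed within the allowance. Left as it stands, this step's 20.2 kcal/mol at M06-2X/def2-TZVP lies 2.7 kcal/mol from its barrier at ωB97M-V/def2-TZVP; the sum with the median is 17.7 kcal/mol, 0.2 kcal/mol the distance left: within the allowance. This step is one of the 32 steps counted.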